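At the reactant end of the path, before any bond has started to change, two separate molecules are present, and the whole change is drawn as `CC(=O)[N-:9]/[N+:6](C)=[N:2]/C.C[Se][CH:7]=[CH2:5]>>C[Se][C@@H:7]1[N:9](C(C)=O)[N:6](C)[N:2](C)[CH2:5]1`. The step drawn here, read from left to right, is a 1,3-dipolar cycloaddition of an azimine to an alkene.

What is the first molecule? It is the azimine `CC(=O)[N-:9]/[N+:6](C)=[N:2]/C`, an open chain of three nitrogens: N9, N6 and N2. N6 stands in the centre and carries the formal positive charge. N9, at one end, carries the formal negative charge and is joined to N6 by a single bond. N2, at the other end, is joined to N6 by a double bond. Each nitrogen bears one group: an acetyl group on N9, a methyl group on N6 and a methyl group on N2.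

What is the second molecule? It is the alkene `C[Se][CH:7]=[CH2:5]`, with its double bond between C5 and C7. C5 is a methylene end with two hydrogens. C7 bears one hydrogen and a methylseleno group, whose selenium is bonded directly to C7.

Which atoms meet? The two ends of the nitrogen chain meet the two ends of the alkene. N2-C5 forms, which joins the methyl-bearing end nitrogen to the methylene end. N9-C7 forms, which joins the acetyl-bearing nitrogen to the carbon that carries selenium. These are the two new bonds of the step.

What happens to the bonds already there? N2-N6 drops to a single bond, and C5-C7 drops to a single bond. Neither breaks, and each pair of atoms stays bonded. The formal charges on N9 and N6 are absent from the drawn product.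

What stands at the product end? It is `C[Se][C@H:7]1[CH2:5][N:2](C)[N:6](C)[N:9]1C(C)=O`, which holds a five-membered ring of three nitrogens and two carbons, running N9, N6, N2, C5, C7 and back to N9. Every group stays on its atom: the acetyl group on N9, the methyl groups on N6 and N2, and the methylseleno group on C7. C5 remains a methylene, now inside the ring. C7 is drawn as a stereocentre, with N9, C5, selenium and hydrogen as its four neighbours.

What shape does the path take between these two ends? Its saddle point has the exo shape.

Energies are electronic, at B3LYP-D3(BJ)/def2-SVP in the gas phase, counted from the complex of the two partners; how far a bond has come means the share made of its change in Wiberg bond order between the path's two ends. The barrier comes to 16.2 kcal/mol, the reaction energy to -28.7 kcal/mol. The saddle point in numbers: N2-C5 2.02 Å (bond order 0.45) and N9-C7 2.23 Å (bond order 0.31).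

On the mean the two forming bonds have come 38% of their way at the saddle point; the 45 steps of its class computed alike show a median of 39%, eight of ten between 35% and 41%: this step lies inside that span. These steps split at their median reaction energy, -26.9 kcal/mol: the more downhill half has its saddle points at a median of 38%, the other half at 40%: in this class the bonds have come less far at the saddle points of the more downhill steps; this step is of the more downhill half. Beside two other classes computed alike, from the most downhill on, each with its median reaction energy and the median of how far the bonds have come at its saddle points: 120 steps of the kind an epoxidation of an alkene by a peracid (the Prilezhaev reaction): -52.6 kcal/mol, 28%; this step's own class, 45 steps: -26.9 kcal/mol, 39%; 408 steps of the kind a cheletropic loss of sulfur dioxide from a 3-sulfolene to a diene: +1.1 kcal/mol, 54%. Eight of ten or more of the steps of this step's class keep within 4 points of its median; allow for as much on a next step of the class; less far the more downhill that next step is. At the more reliable ωB97M-V/def2-TZVP the median reaction energy for the cheletropic loss of sulfur dioxide from a 3-sulfolene to a diene would be about +14 kcal/mol in place of +1.1 kcal/mol.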